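Exam question: for the step `CCC[C:2]1=[CH:4][C:7](=O)[C@@H:8]1C>>CCC/[C:2]([CH:4]=[C:7]=O)=[CH:8]/C`, what barrier and what reaction energy does each level of theory give on a single set of optimised structures, and how far does each single-point barrier lie from that of the geometry's own level?

C7-C8 has to break, and no bond forms between atoms that are unbonded in the reactant. As drawn, C7-C4 rises to a double bond, C2-C8 rises to a double bond, and C4-C2 drops to a single bond. The four-membered ring of the reactant holds C2, C4, C7 and C8. C2 bears the propyl chain, C8 bears the methyl group, and C7 keeps its oxygen throughout. With the ring bond gone, the carbon chain is open and C7 ends as the central carbon of a cumulated unit with that oxygen. As drawn, from left to right, this step is an electrocyclic ring opening of a cyclobutenone to a vinylketene.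

The saddle point and the minima on both sides were optimised at B3LYP-D3(BJ)/def2-SVP, and each other level is a single point on those structures. How high is the saddle point at each level, and where does the product lie at each? The level is B3LYP-D3(BJ)/def2-SVP in the gas phase and the energies are given in electronic energy, unless something else is named; a barrier is counted from the reactant at its lowest located minimum. The optimisation itself leaves the ring opening with a barrier in electronic energy above the reactant at its lowest located minimum at B3LYP-D3(BJ)/def2-SVP in the gas phase that comes to 29.4 kcal/mol. The first single point gives a barrier in electronic energy above the reactant at its lowest located minimum at M06-2X/6-311+G(d,p)//B3LYP-D3(BJ)/def2-SVP in the gas phase that comes to 31.9 kcal/mol. The second single point gives a barrier in electronic energy above the reactant at its lowest located minimum at ωB97M-V/def2-TZVP//B3LYP-D3(BJ)/def2-SVP in the gas phase that comes to 32.3 kcal/mol.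

Now the two ends of the path. The optimised structures carry a reaction energy of -1.2 kcal/mol in electronic energy between the reactant and the product, each at its lowest located minimum at B3LYP-D3(BJ)/def2-SVP in the gas phase. The first single point assigns the step a reaction energy of 0.1 kcal/mol in electronic energy between the reactant and the product, each at its lowest located minimum at M06-2X/6-311+G(d,p)//B3LYP-D3(BJ)/def2-SVP in the gas phase. The second assigns it a reaction energy of 1.7 kcal/mol in electronic energy between the reactant and the product, each at its lowest located minimum at ωB97M-V/def2-TZVP//B3LYP-D3(BJ)/def2-SVP in the gas phase.

That leaves the distance between the levels at the saddle point, taken in the same order. Set against B3LYP-D3(BJ)/def2-SVP, M06-2X/6-311+G(d,p)//B3LYP-D3(BJ)/def2-SVP raises the barrier, counted from the reactant at its lowest located minimum, by 2.5 kcal/mol, both in electronic energy in the gas phase. For the second single point, set against B3LYP-D3(BJ)/def2-SVP, ωB97M-V/def2-TZVP//B3LYP-D3(BJ)/def2-SVP raises the barrier, counted from the reactant at its lowest located minimum, by 2.9 kcal/mol, both in electronic energy in the gas phase.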